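For the reaction `C=C[C:4]1([NH2:6])[O:9][CH:5]1N>>C=C[C:4](=[O:9])[CH:5](N)[NH2:6]`, C5-N6 must form, C5-O9 must break and C4-N6 must break. In this step a carbon-nitrogen bond forms, a carbon-nitrogen bond breaks, a carbon-oxygen bond breaks and a carbon-oxygen single bond becomes a double bond; the steps of its class, steps that start from one molecule, taken from two public data sets and computed anew, all share this pattern of bonds between the same elements. The class takes in which changing bonds share an atom and leaves out all else in a structure; in size the members go up to 10 non-hydrogen atoms. The reactant `C=C[C:4]1([NH2:6])[O:9][CH:5]1N` is a neutral oxirane, with a three-membered ring of C4, C5 and O9 and no formal charge on any atom. C4 carries no hydrogen: beyond its two ring bonds it bears the amino nitrogen N6 and a vinyl group. C5 bears one hydrogen and a second amino group, whose nitrogen has no label in the reaction. Each ring carbon thus holds one oxygen and one nitrogen. In the step, the amino group of N6 passes from C4 to the neighbouring ring carbon: C4-N6 breaks and C5-N6 forms. C5-O9 breaks as well, and this opens the ring, while C4-O9 rises to a double bond. At the saddle point the reacting atoms form a ring of four atoms. The product `C=C[C:4](=[O:9])[CH:5](N)[NH2:6]` is an open-chain ketone: its new carbonyl group at C4 stands directly on the vinyl group, and C5 now bears two amino groups on one carbon. The geometries come from B3LYP-D3(BJ)/def2-SVP; the barriers, electronic energies in the gas phase, count from the minimum at the reactant end of the path. From B3LYP/def2-SVP to B3LYP-D3(BJ)/def2-SVP this step's barrier goes from 34.9 kcal/mol to 33.9 kcal/mol: by -1.0 kcal/mol. In its class, 128 steps computed alike, the same change comes to -0.9 kcal/mol in the median and to between -2.0 kcal/mol and -0.4 kcal/mol in eight of ten: this step lies inside that span. Here the allowance outweighs the class's median move, -0.9 kcal/mol; take the barrier at B3LYP/def2-SVP of a next step computed alike and add the median of its class; the barrier at B3LYP-D3(BJ)/def2-SVP should lie within 1.1 kcal/mol of that: in the class itself that held for eight of ten or more of the steps. Taken as it is, this step's barrier at B3LYP/def2-SVP misses the one at B3LYP-D3(BJ)/def2-SVP by 1.0 kcal/mol; the sum with the median, 34.0 kcal/mol, is 0.1 kcal/mol off, within the allowance. The 128 steps counted include this step.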